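`C[C:10]1=[CH:9][CH2:1][S:6](=O)(=O)[CH2:2][CH:4]=[C:5]1C#N>>C/[C:10]([CH:9]=[CH2:1])=[C:5](\C#N)[CH:4]=[CH2:2].O=[S:6]=O` is the cyano member, and `C[C:10]1=[CH:9][CH2:1][S:6](=O)(=O)[CH2:2][CH:4]=[C:5]1C1OCCO1>>C/[C:10]([CH:9]=[CH2:1])=[C:5](\C1OCCO1)[CH:4]=[CH2:2].O=[S:6]=O` is the 1,3-dioxolan-2-yl member. One class holds both reactions shown: taken from left to right as drawn, either one is a cheletropic loss of sulfur dioxide from a 2,7-dihydrothiepine 1,1-dioxide to a hexa-1,3,5-triene whose middle double bond is cis along the chain.

Both left-hand sides share one skeleton: a seven-membered ring with a single sulfur atom in it, that sulfur carrying two oxygen atoms, and a methyl group on one ring carbon. The ring runs S6, C1, C9, C10, C5, C4, C2 and back to S6, with C1 and C2 as the two methylene carbons bonded to S6, and with the methyl group on C10. Each right-hand side holds two molecules: sulfur dioxide and an open chain of six carbons, running C1, C9, C10, C5, C4, C2, with three double bonds. In both reactions two bonds break, C1-S6 and C2-S6, and S6 stands in sulfur dioxide, bonded to no carbon. C1-C9, C10-C5 and C4-C2 each rise to a double bond, while C9-C10 and C5-C4 each drop to a single bond. The one group that is changed stands on C5: the cyano member has a cyano group there, the 1,3-dioxolan-2-yl member a 1,3-dioxolan-2-yl group. C5 is an end of both C10-C5 and C5-C4, so on the left-hand side the group sits on an atom whose bonds change. C5 has no bond to S6: C4 and C2 lie between them along one arc of the ring, and C10, C9 and C1 along the other. On the right-hand side the group sits on C5 again, now an inner carbon of the chain and an end of its middle double bond, C10-C5.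

In the solvent model no structure is relaxed again: reactants and products stand as optimised in the gas phase; a difference of 1.0 kcal/mol or less is too close to call; above that, the lower reaction energy is the more negative or less positive one; a reaction energy is, for both members, the difference between the separate, relaxed molecules of the two sides, left-hand side subtracted from right-hand side; the level B3LYP-D3(BJ)/def2-SVP and electronic energy are common to the four reaction energies. Taken in the gas phase, the reaction energy is 10.4 kcal/mol in the cyano member's case and 20.0 kcal/mol in the 1,3-dioxolan-2-yl member's; the cyano member's reaction energy is the lower of the two, by 9.6 kcal/mol. For the reaction energy in a conductor-like polarizable continuum model of acetonitrile the calculation returns 13.3 kcal/mol for the cyano member and 23.6 kcal/mol for the 1,3-dioxolan-2-yl member; the two differ by 10.3 kcal/mol, with the cyano member the lower. The difference, the 1,3-dioxolan-2-yl member's reaction energy less the cyano member's, is itself a reaction energy: that of a formal exchange, the 1,3-dioxolan-2-yl member's reaction run forwards and the cyano member's run backwards. The shifts from the gas phase to the conductor-like model of acetonitrile are +2.9 kcal/mol (the cyano member) and +3.6 kcal/mol (the 1,3-dioxolan-2-yl member): the difference goes from +9.6 kcal/mol to +10.3 kcal/mol, a change of 0.7 kcal/mol. For 128 counted pairs from 92 reactions of the class, this change of medium shifts a reaction energy by 3.0 kcal/mol and the difference within a pair by 0.4 kcal/mol, median sizes; in eight pairs out of ten the difference changes by at most 0.7 kcal/mol; for the 82 pairs that can be ranked in the gas phase, the ranking in the conductor-like model of acetonitrile is the same in 70, reversed in none and too close to call in 12; this pair was itself counted for the class. On a further pair from this class, no correction is applied: the difference in the gas phase is taken over in the conductor-like model of acetonitrile, and eight times out of ten that misses by 0.7 kcal/mol or less; of the 82 ranked pairs the ranking survives in 70; a difference changes by 0.4 kcal/mol in the median, a reaction energy on its own shifts by 3.0 kcal/mol: at least twice as much; the 0.7 kcal/mol reflects how the differences scatter, not how accurate the continuum model is. The rule, applied to this pair, misses by 0.7 kcal/mol, within the 0.7 kcal/mol allowed; the cyano member stays the lower member, in the gas phase and in the conductor-like model of acetonitrile.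

How often such an estimate holds was counted on some computed cases of the class; for further cases it may hold less often.

B3LYP-D3(BJ)/def2-SVP puts the gas-phase reaction energies too low: on the same geometries ωB97M-V/def2-TZVP gives +18.4 kcal/mol for the cyano member and +27.0 kcal/mol for the 1,3-dioxolan-2-yl member.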